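Student: How high is the barrier when `[OH:5][CH2:7][OH:9]` hands two hydrogens to `C[C:4](N)=[O:1]`, and how near could somebody come who saw only the drawings?

The forecaster could see the two drawn molecules, the products `[O:5]=[CH:7][OH:9]` and `C[CH:4](N)[OH:1]`, and the list of bonds that change. It could see no energy, no length and no bond order. Let me fix the names: partner A is `[OH:5][CH2:7][OH:9]`, which bears H7, O5, H5, C7 and O9, and partner B is `C[C:4](N)=[O:1]`, which bears O1 and C4. The labelled reaction is `[OH:5][CH2:7][OH:9].C[C:4](N)=[O:1]>>[OH:9][CH:7]=[O:5].C[CH:4](N)[OH:1]`. Read it off the drawing. H7 sits on C7 and H5 sits on O5. C7-H7 breaks and H7-C4 forms, which moves a hydrogen from carbon to carbon. O5-H5 breaks and H5-O1 forms, which moves a hydrogen from oxygen to oxygen. The atoms C7, H7, C4, O1, H5 and O5 close a ring of six.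

Now the reasoning from the drawings alone. The forecaster reasoned that the nitrogen lone pair steadies the amide carbonyl, and that this help would vanish once C4 becomes tetrahedral. It reasoned that the amide should therefore accept the hydrogen on carbon poorly and that the step should cost energy overall. From that cost the forecaster inferred a late transition state with a tall barrier. It thought that uncatalysed cyclic double hydrogen transfers carry a heavy barrier anyway, and that the amide penalty would come on top. On geometry, the forecaster pictured the carbon-to-carbon transfer as the more advanced motion, since O1 was thought to need added basicity from the growing bond at C4. H7 should then lie fairly close to C4, and H5 should lie roughly midway between the two oxygens.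

Then the calculation. The saddle point it locates has lengths of 1.40 Å for H7-C4 and 1.10 Å for H5-O1 and 1.31 Å for C7-H7 and 1.33 Å for O5-H5 at the transition state. The vibration that carries the system over it is a single imaginary frequency of 1228i cm-1. To ask how far each bond has gone we need a convention: charges are IAO charges and bond orders are Wiberg bond orders in the IAO basis, at B3LYP-D3(BJ)/def2-SVP. For the hydrogen travelling between the carbons, C7-H7 has made 46% of its change in bond order at the transition state, and H7-C4 has made 44% of its change in bond order. For the hydrogen travelling between the oxygens, O5-H5 has made 64% of its change in bond order, and H5-O1 has made 65% of its change in bond order. So the forecast that the carbon-to-carbon transfer would be the more advanced does not hold: the oxygen-to-oxygen transfer is further along. Over the whole set, on average the four forming and breaking bonds stand at 55% of their change in bond order. As for the course of the path, along the path the bonds change in one stage.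

Now your question about the height. A word on the convention: what follows is electronic energy at ωB97M-V/def2-TZVP on geometries from B3LYP-D3(BJ)/def2-SVP in the gas phase wherever nothing else is named, with each barrier counted from the separated molecules. The calculation gives a barrier of 34.5 kcal/mol in electronic energy above the separated molecules at ωB97M-V/def2-TZVP//B3LYP-D3(BJ)/def2-SVP in the gas phase. For the balance between the two sides it gives a reaction energy of 2.7 kcal/mol in electronic energy between the separate, relaxed molecules of the two sides at ωB97M-V/def2-TZVP//B3LYP-D3(BJ)/def2-SVP in the gas phase.

What remains is to go through the items one at a time. On the barrier: the blind forecast of 44.0 kcal/mol for the barrier in electronic energy above the separated molecules at ωB97M-V/def2-TZVP//B3LYP-D3(BJ)/def2-SVP in the gas phase came out 9.5 kcal/mol too high. On the place of the saddle point along the path: the blind forecast that the transition state would be late does not hold: the saddle point is central. On the new bond at carbon: the blind forecast of 1.40 Å for H7-C4 at the transition state came out exactly right, which counts as a hit. On the new bond at oxygen: the forecast of 1.15 Å for H5-O1 came out 0.05 Å too long, which counts as a hit.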